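Both reactants, `CC(C)Cc1cccc(-[c:5]2[n:3][s:2][c:9](=O)[o:8]2)c1` for the isobutyl member and `CC(=O)c1cccc(-[c:5]2[n:3][s:2][c:9](=O)[o:8]2)c1` for the acetyl member, contain a five-membered ring of one sulfur, one nitrogen, one oxygen and two carbon atoms. C5 bears a benzene ring, and C9 bears a carbonyl oxygen. S2 is bonded to N3 and C9, while O8 joins C9 to C5. Across the step, C5-O8 and S2-C9 break, and O8 leaves with C9 as carbon dioxide. C5-N3 ends as the triple bond drawn in the product, with a formal positive charge on N3 and a formal negative charge on S2. The one change stands on the benzene ring, meta to the ring carbon attached to C5: isobutyl in one member, acetyl in the other. The varied group stands neither on a reacting atom nor next to one.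

The forecaster reasoned that a group pushing electron density toward C5 should ease the ring opening and that a group pulling density away should resist it. The forecaster judged the acetyl group somewhat withdrawing and the isobutyl group weakly releasing. The isobutyl member would then have the slightly lower barrier. The meta position was thought to cut off direct communication with C5, and the forecaster reasoned that only attenuated inductive and field effects would remain. The forecaster concluded that the two barriers would come out about the same, with isobutyl very slightly below acetyl.

Unless something else is named, an energy here is an electronic energy at ωB97M-V/def2-TZVP on geometries from B3LYP-D3(BJ)/def2-SVP in the gas phase, and a barrier is counted from the reactant at its lowest located minimum. The blind forecast that the two barriers would come out about the same does not hold: the barrier in electronic energy above the reactant at its lowest located minimum at ωB97M-V/def2-TZVP//B3LYP-D3(BJ)/def2-SVP in the gas phase for the isobutyl member, 41.0 kcal/mol, is lower than that for the acetyl member, 42.3 kcal/mol. On the size of the gap, the blind forecast of 0.5 kcal/mol for the gap between the two barriers in electronic energy above the reactant at its lowest located minimum at ωB97M-V/def2-TZVP//B3LYP-D3(BJ)/def2-SVP in the gas phase came out 0.8 kcal/mol too small. In the calculation, the barrier in electronic energy above the reactant at its lowest located minimum at ωB97M-V/def2-TZVP//B3LYP-D3(BJ)/def2-SVP in the gas phase of the isobutyl member lies 1.3 kcal/mol below that of the acetyl member.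

The charges are IAO charges and the bond orders are of Wiberg's kind, in the IAO basis, at B3LYP-D3(BJ)/def2-SVP. The benzene ring hangs on C5. The bond to ask about is C5-O8, then S2-C9 across the ring. At the transition state of the isobutyl member, C5-O8 is further along than S2-C9. At the transition state of the acetyl member, S2-C9 is less advanced than C5-O8. For the lengths of these bonds and the charges on the ring atoms, the two members are about the same in the C5-O8 distance, the S2-C9 distance, the charge on C5, the charge on S2, the charge on C9 and the charge on O8, all at the transition state. As for the position along the path, the transition state is late in both members. For the separated products at the end of the step, the reaction energy in electronic energy between the separate, relaxed molecules of the two sides at ωB97M-V/def2-TZVP//B3LYP-D3(BJ)/def2-SVP in the gas phase for the acetyl member, 22.5 kcal/mol, and that for the isobutyl member, 21.7 kcal/mol, are about the same. Finally, the barrier in electronic energy above the reactant at its lowest located minimum at B3LYP-D3(BJ)/def2-SVP in the gas phase for the acetyl member, 34.7 kcal/mol, is higher than that for the isobutyl member, 33.5 kcal/mol.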